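`COc1ccc([C@@H]2CN(C)Cc3cc(OCC[CH2:5][N:7]4[CH2:1][CH2:2][CH:6]([C:4]#N)[CH2:3][CH2:8]4)ccc32)cc1`

The part that moves is the ring C1-C2-C6-C3-C8-N7, at the far end of the chain in this molecule: `COc1ccc([C@@H]2CN(C)Cc3cc(OCC[CH2:5][N:7]4[CH2:1][CH2:2][CH:6]([C:4]#N)[CH2:3][CH2:8]4)ccc32)cc1`

The motion is a piperidine ring leaving its chair. You asked what that departure costs, and the answer begins with a reading of the drawing. The ring nitrogen N7 carries a chain that runs through C5 and an ether oxygen to a benzene ring, and that benzene ring is fused to another nitrogen ring bearing a methoxyphenyl group. The source of energies and structures is OrbMol v2, a neural network potential. C4 is the nitrile carbon on ring atom C6. C4 on C6 is axial and C5 on N7 is equatorial in the starting chair. A chair with an axial group need not be the lower of the ring's two chairs. The ring begins as a chair and ends as a twist-boat.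

The forecaster began from the familiar price of taking a saturated ring out of its chair, where several ring torsions must flatten and neighbouring bonds are forced toward eclipsing. Nitrogen at N7 carries a lone pair in place of one substituent, and its bonds eclipse less strongly, so the forecaster shaded the cost downward from that of a plain carbocycle. The slim, linear nitrile on C6 was judged to meet the syn-axial hydrogens only weakly, which left little strain to relieve on the way to the twist-boat, and its alignment with the lone pair seemed a minor matter. The chain at N7 was taken to stay roughly pseudo-equatorial and to neither help nor hinder. The aryl ether and fused rings looked too remote to touch the ring unless the chain folded. The forecast therefore settled on a barrier a little below the carbocycle figure, with the twist-boat ending some way above the start.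

Now the calculation. Barriers start from the first minimum, in gas-phase electronic energy, where nothing else is named. From the chair, the ring makes a climb of 8.4 kcal/mol in electronic energy to the saddle point. A single initial conformer lies behind the barrier. The guess for the barrier in electronic energy, 9.8 kcal/mol, proved 1.4 kcal/mol too high. The same step carries a barrier of 9.1 kcal/mol in free energy at 298 K, low modes treated after Grimme. The calculation also gives a barrier of 4.3 kcal/mol in electronic energy for the way back. The step ends 4.1 kcal/mol above its start in electronic energy. The guess for end minus start in electronic energy, 4.8 kcal/mol, proved 0.7 kcal/mol too high. In free energy at 298 K the end lies at 4.1 kcal/mol against the start. The potential approximates ωB97M-V/def2-TZVPD. Further readings follow the ring along the path. At the saddle point the ring's puckering amplitude comes to 0.59 Å; it is 0.57 Å in the chair and 0.79 Å in the twist-boat. The angle sum at N7 goes from about 335° in the chair to 334° in the transition state and to about 335° in the twist-boat. That completes the path from this chair. Other ways out of this chair, and the other chair, were not computed.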